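I start with what is drawn: `O=C(OC)/[CH:3]=[CH:1]\C=C/C(=O)O.[CH:4]1C[CH:5]=[CH:7][CH:6]=1.c1c(NC(=S)NC2CCCCC2)cc(cc1C(F)(F)F)C(F)(F)F>>[C@H:1]1([C@H:5]2[CH:7]=[CH:6][C@@H:4]([C@@H:3]1C(OC)=O)C2)/C=C\C(=O)O.c1c(cc(cc1NC(NC1CCCCC1)=S)C(F)(F)F)C(F)(F)F`. I read it atom by atom. C3 carries the ester group. C1 carries a vinyl arm that ends in the acid. The acid arm keeps its double bond as drawn. The cyclopentadiene has its double bonds at C5-C7 and C6-C4. The aryl cyclohexyl thiourea stands unchanged on both sides of the arrow. Now the bonds. C1-C5 forms. C3-C4 forms. C3-C1 turns into a single bond. C5-C7 becomes a single bond. C6-C4 turns into a single bond. C7-C6 rises to a double bond. I commit to that reading.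

In kind, the step is a Diels-Alder reaction of an unsaturated carbonyl compound with a thiourea beside it.

Before any number, I take up a forecast. The forecaster saw the structures, the bonds that change, the method and the questions, but no number. The forecaster reasoned that the thiourea would grip a carbonyl oxygen through its two nitrogen-hydrogen groups. It thought this grip would drain electron density from the conjugated system. It expected the trifluoromethyl groups to make those donors stronger. The forecaster judged that the extra conjugation should help as well. It argued that the cis substituents on C3 and C1 should offset part of that help. The forecaster concluded that the help should outweigh the cost in the barrier.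

Then the two forming bonds. The forecaster reasoned that C1 would be the electrophilic carbon beta to the ester carbonyl. C5 should therefore attack it first, in the forecaster's view. It argued that the adjacent ester group should stabilize charge at C3. It expected C3-C4 to be the longer of the two forming bonds. It thought the competing polarization through the acid carbonyl should temper the gap.

Now I need real numbers. A neural network potential named OrbMol v2 supplied both energies and geometries. The potential imitates ωB97M-V with def2-TZVPD. A small network trained on related steps at the potential's target DFT level corrected geometries and energies alike. Numbers mean gas-phase electronic energy, measured from the path's first minimum; at the reactant end the molecules lie together as one complex.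

I go to the height of the step. The calculation arrives at a barrier of 20.0 kcal/mol. The blind guess of 15.0 kcal/mol for the barrier lay 5.0 kcal/mol too low. The barrier starts from one arrangement and conformer of the partners, and a lower one is not ruled out.

Next I take the overall energy. The step comes out with a -18.1 kcal/mol reaction energy between the minima at either end, where the products remain together as one complex.

I move on to the bonds themselves. GFN2-xTB yielded the Wiberg bond orders. The two forming bonds carry a C1-C5 bond order of 0.35 at the saddle and a C3-C4 bond order of 0.28. The substrate's reacting bond shows a C3-C1 bond order of 1.38. The cyclopentadiene ring shows a C5-C7 bond order of 1.42, a C7-C6 bond order of 1.41 and a C6-C4 bond order of 1.46.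

Distances come last. The finished bonds measure a C1-C5 distance of 1.57 Å at the path's product end and a C3-C4 distance of 1.56 Å at the path's end. The computed saddle point shows C1-C5 measuring 2.12 Å. The guess of 2.15 Å for C1-C5 turned out 0.03 Å too long. The other forming bond stands at a C3-C4 distance of 2.29 Å in the transition structure. The guess of 2.40 Å for C3-C4 lay 0.11 Å too long. Not drawn is a hydrogen bond at all three points, from a hydrogen on nitrogen of the aryl cyclohexyl thiourea to a carbonyl oxygen (two bonds from C3). The carbonyl group on the alkene lies away from the diene (exo), and the other approach is not told here.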